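Question: how does `[H]/[N:4]=[N:5]\[NH:6][C:2](=O)O` break into `O=CO` and `[N-]=[N+]=N`, where on the path does the transition state lie, and how high is the barrier?

The answer starts from the structures as drawn. C2 is the carbon of a carbamic acid group; it carries a doubly bonded oxygen, a hydroxyl group and the nitrogen N6. N6 bears one hydrogen of its own and opens a chain of three nitrogens that runs through N5 to N4. The terminal N4 carries H4. With labels the step is `O=[C:2](O)[NH:6]/[N:5]=[N:4]\[H]>>O=[CH:2]O.[N-:4]=[N+:5]=[NH:6]`. In the products the former H4 sits on C2, and the three nitrogens leave as one molecule. Three bonds are therefore made or unmade. C2-H4 forms. N4-H4 breaks. N6-C2 breaks. The reacting atoms C2, N6, N5, N4 and H4 make up a ring of five atoms in the transition state. The hydroxyl group and the doubly bonded oxygen on C2 are drawn alike on both sides.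

From the structures alone, the forecaster pictured a cyclic fragmentation in which the hydrogen would travel from the terminal nitrogen to the carbonyl carbon while the link between the two fragments gives way. The forecaster reasoned that the hydrogen would take on hydride-like character only once the carbon-nitrogen link had loosened, so it expected N6-C2 to change before C2-H4. The forecaster assumed a single saddle with no intermediate, so the path should run in one stage. It expected a central transition state. For the barrier, the forecaster argued that hydrogen shifts of this kind in closed-shell molecules should be costly, and it expected the small ring to push the cost up further.

Now the path itself, from the reactant end to the product end. Two conventions come beforehand: charges are IAO charges and bond orders are Wiberg bond orders in the IAO basis. For the energies, what follows is electronic energy at B3LYP-D3(BJ)/def2-SVP in the gas phase wherever nothing else is named, with each barrier counted from the minimum at the reactant end of the path.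

The place to look on the way up is the five-atom ring, above all the link from C2 to the nitrogen chain and the position of H4 between N4 and C2. The calculation gives a point on the climb: at 25% of the stretch of the path in which the bonds change the electronic energy at B3LYP-D3(BJ)/def2-SVP in the gas phase is 31.1 kcal/mol above the minimum at the reactant end of the path, with C2-H4 at 1.88 Å (bond order 0.07), N4-H4 at 1.05 Å (0.85), N6-C2 at 1.69 Å (0.77).

Next comes the question of where the top lies. According to the calculation, the transition state lies at 55% of the stretch of the path in which the bonds change. On the position: the blind forecast that the transition state would be central holds: judged by how far the bond changes have come, the transition state is central.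

How high is that top? The calculation gives a barrier of 53.8 kcal/mol in electronic energy above the minimum at the reactant end of the path at B3LYP-D3(BJ)/def2-SVP in the gas phase. On the same geometries the second method yields a barrier of 59.7 kcal/mol in electronic energy above the minimum at the reactant end of the path at ωB97M-V/def2-TZVP//B3LYP-D3(BJ)/def2-SVP in the gas phase. On the height: the blind forecast of 37.0 kcal/mol for the barrier in electronic energy above the minimum at the reactant end of the path at B3LYP-D3(BJ)/def2-SVP in the gas phase came out 16.8 kcal/mol too low.

Do the three bonds change one by one? Each has its own midpoint in the calculation: N6-C2 reaches half of its change at 46% of the stretch of the path in which the bonds change, C2-H4 reaches half of its change at 53% of that stretch, and N4-H4 reaches half of its change at 54% of that stretch. On the sequence: the blind forecast that N6-C2 would change before C2-H4 along the path has the numbers leaning for it: they put N6-C2 ahead, though not by enough on every measure for a firm call. On the shape of the path: the forecast that the path would run in one stage holds: along the path the bonds change in one stage.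

What remains is the product end, where the thing to look at is how H4 stands to its new partner C2 and how the two fragments stand to each other. The calculation finds that at 99% of the stretch of the path in which the bonds change the electronic energy at B3LYP-D3(BJ)/def2-SVP in the gas phase is 29.0 kcal/mol above the minimum at the reactant end of the path, with C2-H4 at 1.10 Å (bond order 0.86), N4-H4 at 1.92 Å (0.04), N6-C2 at 2.31 Å (0.08).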